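`[H]/N=[C:9](\[C:8](C)=[CH2:1])[C:4](C)(C)[NH2:3]`

Six atoms carry the whole change in this fragmentation: C1, C8, C9, C4, N3 and H3, which at the saddle point close into a ring of six reacting atoms. The labelled reaction is `[H]/N=[C:9](\[C:8](C)=[CH2:1])[C:4](C)(C)[NH2:3]>>C[C:8]([CH3:1])=[C:9]=N.C[C:4](C)=[NH:3]`. In the reactant `[H]/N=[C:9](\[C:8](=[CH2:1])C)[C:4](C)(C)[NH2:3]` the imine carbon C9 bears two groups. One is the isopropenyl group, with C8 joined to the methylene end C1. The other is the quaternary carbon C4, which holds two methyl groups and the amino nitrogen N3 with its hydrogen H3.

The drawn structures fix what has to happen. H3 leaves the amino nitrogen, so N3-H3 breaks, and C1-H3 forms, which turns the methylene end into a methyl group. C4-C9 breaks, and with it the molecule falls into two fragments. C4-N3 rises to a double bond and gives the imine `CC(C)=N`. C1-C8 drops to a single bond, C8-C9 rises to a double bond, and the second fragment is the cumulated `CC(C)=C=N`.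

Two questions remain open for a case of this kind. How high is the barrier of such a hydrogen shift coupled to a carbon-carbon cleavage? And how far does the number depend on the level at which the energy is evaluated? The convention comes before any figure: the level is B3LYP-D3(BJ)/def2-SVP in the gas phase and the energies are given in electronic energy, unless something else is named; a barrier is counted from the minimum at the reactant end of the path. The saddle point and the minima on both sides were optimised once, and every other level enters as a single point on those structures.

For the barrier, keeping the structures of the saddle point and of the minima on both sides as B3LYP-D3(BJ)/def2-SVP gave them, the barrier in electronic energy above the minimum at the reactant end of the path in the gas phase is 50.1 kcal/mol at B3LYP-D3(BJ)/def2-SVP, 50.2 kcal/mol at B3LYP/def2-SVP, 58.2 kcal/mol at M06-2X/def2-TZVP and 60.4 kcal/mol at ωB97M-V/def2-TZVP.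

The reaction energy was treated in the same way. The geometry's own level yields a reaction energy of 14.2 kcal/mol in electronic energy between the minima at the two ends of the path at B3LYP-D3(BJ)/def2-SVP in the gas phase. Next comes a reaction energy of 11.1 kcal/mol in electronic energy between the minima at the two ends of the path at B3LYP/def2-SVP//B3LYP-D3(BJ)/def2-SVP in the gas phase. The third entry is a reaction energy of 16.1 kcal/mol in electronic energy between the minima at the two ends of the path at M06-2X/def2-TZVP//B3LYP-D3(BJ)/def2-SVP in the gas phase, and the fourth is a reaction energy of 16.7 kcal/mol in electronic energy between the minima at the two ends of the path at ωB97M-V/def2-TZVP//B3LYP-D3(BJ)/def2-SVP in the gas phase.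

What remains is the shift of the barrier against the geometry's own level, in the same order. Set against B3LYP-D3(BJ)/def2-SVP, B3LYP/def2-SVP//B3LYP-D3(BJ)/def2-SVP moves the barrier, counted from the minimum at the reactant end of the path, by 0.1 kcal/mol, which counts as about the same, both in electronic energy in the gas phase. Set against B3LYP-D3(BJ)/def2-SVP, M06-2X/def2-TZVP//B3LYP-D3(BJ)/def2-SVP raises the barrier, counted from the minimum at the reactant end of the path, by 8.2 kcal/mol, both in electronic energy in the gas phase. Set against B3LYP-D3(BJ)/def2-SVP, ωB97M-V/def2-TZVP//B3LYP-D3(BJ)/def2-SVP raises the barrier, counted from the minimum at the reactant end of the path, by 10.4 kcal/mol, both in electronic energy in the gas phase.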